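State what happens, bond by bond, in the reaction `C[C@H:7](c1ccco1)[c:6]1[n:3][o:8][c:2](=O)[o:5]1>>C[C@H:7](c1ccco1)[N:3]=[C:6]=[O:5].O=[C:2]=[O:8]`, and how high its barrier is.

In the reactant, C6 belongs to a five-membered ring and carries the side-chain carbon C7. C7 bears a methyl group, a hydrogen and a furan ring, joined through the furan carbon next to the furan oxygen. In the ring, C6 sits between N3 and O5. N3 is bonded to O8, and O8 and O5 are both bonded to C2, which also carries a carbonyl oxygen. The products are the isocyanate `C[C@@H:7]([N:3]=[C:6]=[O:5])c1ccco1` and carbon dioxide `O=[C:2]=[O:8]`. The step drawn here, read from left to right, is a loss of carbon dioxide from a dioxazolone to an isocyanate (the Lossen type). As drawn, C7-N3 forms, while C7-C6, N3-O8 and C2-O5 break. C6-O5 rises to a double bond, and O8-C2 rises to a double bond. The atoms C2 and O8 belong to carbon dioxide on the right-hand side, and N3, C6 and O5 make up the isocyanate group there.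

The forecaster judged N3-O8 to be the weakest link in the ring. It expected this single bond between two electronegative atoms to stretch first. C2-O5 should give way next, letting C2 relax into carbon dioxide. The forecaster pictured the group on C7 shifting from C6 to N3 once the ring had opened. The forecaster reasoned that the path should therefore run in two stages, with ring opening and then extrusion with migration. It expected the stretch of N3-O8 to carry the climb to the transition state and the rest to finish on the descent. The forecaster concluded that the transition state should be central. The forecaster judged the barrier to be moderate.

Now the calculation, read from the reactant end. Unless something else is named, an energy here is an electronic energy at B3LYP-D3(BJ)/def2-SVP in the gas phase, and a barrier is counted from the minimum at the reactant end of the path. By bond order is meant the Wiberg bond order in the IAO basis, by charge the IAO charge.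

Where does the transition state lie? The transition state comes at 33% of the stretch of the path in which the bonds change. The ring bonds N3-O8 and C2-O5 and the two bonds at C7 are the ones to read. At 33% of the stretch of the path in which the bonds change the electronic energy at B3LYP-D3(BJ)/def2-SVP in the gas phase is 35.4 kcal/mol above the minimum at the reactant end of the path, with C7-N3 at 2.25 Å (bond order 0.11), C7-C6 at 1.59 Å (0.79), N3-O8 at 1.93 Å (0.35), C2-O5 at 2.11 Å (0.21). The blind forecast that the transition state would be central holds: the four forming and breaking bonds have made 44% of their change in bond order at the transition state, on average: by that measure (under 40% early, over 60% late) it is central; where it lies on the way, in per cent of the stretch, is another measure.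

How high is the climb? The calculation gives a barrier of 40.8 kcal/mol in electronic energy above the minimum at the reactant end of the path at ωB97M-V/def2-TZVP//B3LYP-D3(BJ)/def2-SVP in the gas phase. Beside it stands a barrier of 35.4 kcal/mol in electronic energy above the minimum at the reactant end of the path at B3LYP-D3(BJ)/def2-SVP in the gas phase. The blind forecast of 30.0 kcal/mol for the barrier in electronic energy above the minimum at the reactant end of the path at B3LYP-D3(BJ)/def2-SVP in the gas phase came out 5.4 kcal/mol too low.

Do the bonds change together or one after the other? Along the path C7-N3 lags behind N3-O8, and along the path C7-C6 lags behind N3-O8. Along the path C7-N3 lags behind C2-O5, and along the path C7-C6 lags behind C2-O5. On the sequence inside the ring: the blind forecast that N3-O8 would change before C2-O5 along the path has the numbers leaning against it: at the transition state they put C2-O5 ahead, though not by enough on every measure for a firm call. The forecast that the path would run in two stages does not hold: along the path the bonds change in one stage.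

The bonds to read now are C7-N3 and C7-C6, the two at C7. At 74% of the stretch of the path in which the bonds change the electronic energy at B3LYP-D3(BJ)/def2-SVP in the gas phase is 1.1 kcal/mol above the minimum at the reactant end of the path, with C7-N3 at 1.85 Å (bond order 0.58), C7-C6 at 2.00 Å (0.19), N3-O8 at 2.62 Å (0.00), C2-O5 at 2.51 Å (0.01). At 74% of that stretch the path is not yet at its end: the energy there lies 47.2 kcal/mol above the minimum at the product end of the path. In the calculation the step has a -46.1 kcal/mol reaction energy in electronic energy between the minima at the two ends of the path at B3LYP-D3(BJ)/def2-SVP in the gas phase.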